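The question: for `CC(=O)Nc1ccc2nc(NCC[N:7](C)C)ccc2c1.C[CH2:1][Br:6]>>CC(=O)Nc1ccc2nc(NCC[N+:7](C)(C)[CH2:1]C)ccc2c1.[Br-:6]`, how high is the barrier, and how long are N7-C1 and C1-Br6 at the transition state? The forecaster could see the structures, the bonds that change, the level, the medium and what was asked; it could see no number of the calculation. As drawn, from left to right, this step is a displacement of halide from an alkyl halide by a tertiary amine.

N7 stands at the end of the side chain and bears two methyl groups. C1 is the methylene carbon of the bromoethane and is bonded to Br6. N7-C1 forms and C1-Br6 breaks, so the product side holds a cation with the positive charge on N7, and a bromide ion.

The forecaster reasoned that the transition state should carry strong charge separation because two neutral molecules give a cation and an anion. With no solvent to stabilise it, that separation should raise the barrier. The forecaster thought N7 a good nucleophile. Its neighbouring groups and the methyl group on C1 were thought to add hindrance. It reasoned that the hydrogen on the secondary amine nitrogen could reach the departing bromide and, mistakenly, that the large ring system could spread the charge; saturated carbons separate the rings from N7, so its charge cannot delocalise into them. In the forecaster's view, both effects should lower the barrier. It expected an entropy penalty on top for joining two molecules into one ordered unit. The forecaster reasoned that the system must stretch C1-Br6 strongly before enough ionic attraction develops. The forecaster pictured N7-C1 as well developed at the transition state and longer than in the product.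

The neural network potential OrbMol v2 stands in for ωB97M-V/def2-TZVPD throughout; only one starting conformer was followed. In what follows, energies are given in free energy (low modes after Grimme, 1 atm) from OrbMol v2 in the gas phase and a barrier is counted from the separated molecules, unless something else is named. The overall balance of the step is a reaction energy that comes to 89.0 kcal/mol between the separate, relaxed molecules of the two sides. The step has to clear a 36.8 kcal/mol barrier. The blind forecast of 31.0 kcal/mol for the barrier lies 5.8 kcal/mol under the calculated value.

For the geometry, by bond order is meant the Wiberg bond order from GFN2-xTB, by charge the GFN2-xTB charge, on the potential's geometries. The three reacting atoms form an angle N7-C1-Br6 of 159° at the transition state. The two changing bonds appear as N7-C1 with a bond order of 0.35 at the transition state and C1-Br6 with a bond order of 0.52. For the bond to bromine, the optimised structures have C1-Br6 measuring 1.96 Å at the reactant end of the path and C1-Br6 measuring 2.55 Å at the transition state. The forecast of 2.55 Å for C1-Br6 is exactly the calculated value and counts as a hit. For the bond to nitrogen, the computed values are N7-C1 measuring 1.52 Å at the product end of the path and N7-C1 measuring 2.00 Å at the transition state. The forecast of 2.05 Å for N7-C1 is 0.05 Å longer than the calculated value and counts as a hit. The uphill reaction energy belongs to the gas phase, where nothing solvates the ions that form; in a polar solvent such an alkylation as a rule runs downhill.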